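Look at the two molecules as drawn. The first is `[H]/[N:1]=[CH:9]\O`: a carbon-nitrogen double bond between C9 and N1, with a hydroxyl group on C9 and one hydrogen on N1. The second is `[OH:4][CH:8]=[CH2:5]`: a carbon-carbon double bond between C5 and C8, with C5 a terminal methylene end and C8 carrying the hydroxyl group made of O4 and H4. The product is `O[CH:9]([NH2:1])[CH2:5][CH:8]=[O:4]`.

Which bonds must change? C9-C5 forms. N1-H4 forms. O4-H4 breaks. In the drawn structures C5-C8 drops to a single bond, C8-O4 rises to a double bond, and C9-N1 drops to a single bond. Count the atoms involved, N1, C9, C5, C8, O4 and H4, and you have a ring of six atoms at the transition state.

What would you expect from the structures alone? A forecaster who saw no number reasoned as follows. The forecaster thought the hydroxyl group on C9 should weaken that carbon as an electrophile and so push the barrier up. It reasoned that the hydroxyl group on C8 should make C5 a good nucleophile, and that the contact of H4 with the lone pair on N1 would set up the ring and pull the barrier down. The forecaster held that the carbon-carbon bond would be the decisive event. Charge was expected to build on N1 and O4 as C5 comes to C9, and only then should H4 cross over. The forecaster therefore expected C9-C5 to change before N1-H4. It reasoned that the transition state should be central. The forecaster pictured a path in two stages, where the carbon-carbon bond would form and the proton would then move.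

Now walk the path. Two conventions are needed: energies are given in electronic energy at B3LYP-D3(BJ)/def2-SVP in the gas phase, unless something else is named, and a barrier is counted from the complex of the two partners, and bond orders are Wiberg bond orders in the IAO basis.

Where do the atoms stand at the reactant end? Keep your eye on H4 between O4 and N1, and on the gap between the two carbons: 1% into the stretch of the path in which the bonds change, the electronic energy at B3LYP-D3(BJ)/def2-SVP in the gas phase stands at 11.3 kcal/mol above the complex of the two partners; C9-C5 is 2.71 Å long (bond order 0.04), N1-H4 is 1.61 Å long (0.18), O4-H4 is 1.02 Å long (0.68).

How high is the top? The calculation gives a barrier of 22.5 kcal/mol in electronic energy above the complex of the two partners at B3LYP-D3(BJ)/def2-SVP in the gas phase. Beside it stands a barrier of 27.1 kcal/mol in electronic energy above the complex of the two partners at ωB97M-V/def2-TZVP//B3LYP-D3(BJ)/def2-SVP in the gas phase. On the height, the blind forecast of 26.0 kcal/mol for the barrier in electronic energy above the complex of the two partners at B3LYP-D3(BJ)/def2-SVP in the gas phase came out 3.5 kcal/mol too high.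

Where on the path is that top? In the calculation, the transition state lies at 29% of the stretch of the path in which the bonds change. On its position, the blind forecast that the transition state would be central holds: judged by how far the bond changes have come, the transition state is central.

Which bond has come how far there? According to the calculation, N1-H4 is further along than C9-C5 at the transition state, and at the transition state, O4-H4 and N1-H4 are about equally far along.

Next, ask where each bond passes its midpoint. For the proton, N1-H4 is half changed at 23% of the stretch of the path in which the bonds change, and O4-H4 is half changed at 23% of that stretch. For the carbon pair, C9-C5 is half changed at 51% of that stretch. On the sequence, the blind forecast that C9-C5 would change before N1-H4 along the path does not hold: along the path N1-H4 changes before C9-C5. On the shape of the path, the forecast that the path would run in two stages does not hold: along the path the bonds change in one stage.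

Finally, go to the product end and look at the same three bonds again: 98% into the stretch of the path in which the bonds change, the electronic energy at B3LYP-D3(BJ)/def2-SVP in the gas phase stands at 1.8 kcal/mol above the complex of the two partners; C9-C5 is 1.69 Å long (bond order 0.86), N1-H4 is 1.02 Å long (0.89), O4-H4 is 2.05 Å long (0.03).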